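The step as drawn is `C[C:7](C)=[N+:4]=[N-:6].Fc1ccc(C[C:1]#[CH:8])cc1>>C[C:7]1(C)[N:4]=[N:6][CH:8]=[C:1]1Cc1ccc(F)cc1`. C7 of the diazo partner carries two methyl groups, C1 of the alkyne carries the fluorobenzyl group through its methylene carbon, and C8 carries a hydrogen. As drawn, from left to right, this step is a 1,3-dipolar cycloaddition of a diazo compound to an alkyne. Two bonds form, C7-C1 and N6-C8, and a ring of five atoms closes. C7-N4 drops to a single bond, and C1-C8 is a triple bond on the left and a double bond on the right.

The forecaster reasoned that the two methyl groups should make the diazo compound a good electron-rich partner for a weakly activated alkyne. The forecaster judged the benzyl group and the distant fluorine too remote to act electronically. Joining the dimethyl carbon C7 to the substituted carbon C1 should exact a penalty at the transition state, and that penalty should push the barrier up. For the reaction energy, the forecaster argued that two new sigma bonds should more than repay the two pi bonds given up. The saturated quaternary carbon in the ring was thought to temper that gain.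

Now for the energies: here the level is ωB97M-V/def2-TZVP//B3LYP-D3(BJ)/def2-SVP in the gas phase, energies are told in electronic energy and a barrier is measured from the separated molecules, save where something else is named. The saddle point stands at a barrier that comes to 12.9 kcal/mol in electronic energy above the separated molecules at ωB97M-V/def2-TZVP//B3LYP-D3(BJ)/def2-SVP in the gas phase. The blind forecast of 18.0 kcal/mol for the barrier in electronic energy above the separated molecules at ωB97M-V/def2-TZVP//B3LYP-D3(BJ)/def2-SVP in the gas phase proved 5.1 kcal/mol too high.

The same structures can be taken through other levels, and on the geometries optimised at B3LYP-D3(BJ)/def2-SVP, the saddle point's and those of the minima on both sides, the barrier in electronic energy above the separated molecules in the gas phase comes to 9.6 kcal/mol at B3LYP-D3(BJ)/def2-SVP, 17.9 kcal/mol at B3LYP/6-31G(d), 8.1 kcal/mol at B3LYP-D3(BJ)/6-31G(d), 12.3 kcal/mol at M06-2X/6-311+G(d,p) and 12.9 kcal/mol at ωB97M-V/def2-TZVP. Set against the level of the geometries, in electronic energy in the gas phase, the change from B3LYP-D3(BJ)/def2-SVP to B3LYP/6-31G(d)//B3LYP-D3(BJ)/def2-SVP raises the barrier, counted from the separated molecules, by 8.3 kcal/mol. On the same footing, in electronic energy in the gas phase, the change from B3LYP-D3(BJ)/def2-SVP to M06-2X/6-311+G(d,p)//B3LYP-D3(BJ)/def2-SVP raises the barrier, counted from the separated molecules, by 2.7 kcal/mol. The third comparison runs the other way: in electronic energy in the gas phase, the change from B3LYP-D3(BJ)/def2-SVP to B3LYP-D3(BJ)/6-31G(d)//B3LYP-D3(BJ)/def2-SVP lowers the barrier, counted from the separated molecules, by 1.5 kcal/mol.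

The continuum models come last. Going from the gas phase to a conductor-like polarizable continuum model of acetonitrile at B3LYP-D3(BJ)/def2-SVP, in electronic energy, raises the barrier, counted from the separated molecules, by 1.7 kcal/mol, and going from the gas phase to the SMD (solvation model based on density) continuum model of acetonitrile at B3LYP-D3(BJ)/def2-SVP, in electronic energy, raises the barrier, counted from the separated molecules, by 1.7 kcal/mol. Going from the gas phase to a conductor-like polarizable continuum model of toluene at B3LYP-D3(BJ)/def2-SVP, in electronic energy, moves the barrier, counted from the separated molecules, by 1.0 kcal/mol: the two values count as about the same. For the second model of this solvent, going from the gas phase to the SMD (solvation model based on density) continuum model of toluene at B3LYP-D3(BJ)/def2-SVP, in electronic energy, raises the barrier, counted from the separated molecules, by 1.5 kcal/mol.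

The path ends on a reaction energy that comes to -54.6 kcal/mol in electronic energy between the minima at the two ends of the path at ωB97M-V/def2-TZVP//B3LYP-D3(BJ)/def2-SVP in the gas phase. Beside it stands a reaction energy that comes to -49.7 kcal/mol in electronic energy between the minima at the two ends of the path at B3LYP-D3(BJ)/def2-SVP in the gas phase. The step as a whole has a reaction energy that comes to -60.8 kcal/mol in electronic energy between the separate, relaxed molecules of the two sides at ωB97M-V/def2-TZVP//B3LYP-D3(BJ)/def2-SVP in the gas phase. The blind forecast of -44.0 kcal/mol for the reaction energy in electronic energy between the separate, relaxed molecules of the two sides at ωB97M-V/def2-TZVP//B3LYP-D3(BJ)/def2-SVP in the gas phase proved 16.8 kcal/mol too high.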